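What has to be settled before anything else is simply what is drawn: `CC[C:5]#[N+:8][N-:9]c1ccccc1.CS[C:3]#[CH:6]>>CC[c:5]1[n:8][n:9](-c2ccccc2)[c:3](SC)[cH:6]1`.

The forecaster thought first of the molecule on the left as a linear dipole, with an electrophilic end at C5 and a nucleophilic end at N9. The forecaster reasoned that the sulfur on the alkyne would push electron density onto the terminal carbon C6. Before that reasoning goes further, the structures need a closer reading.

The step drawn here, read from left to right, is a 1,3-dipolar cycloaddition of a nitrile imine to an alkyne. Partner A is `CC[C:5]#[N+:8][N-:9]c1ccccc1`, which bears C5, N8 and N9, and partner B is `[CH:6]#[C:3]SC`, which bears C3 and C6.

Several things can be read off these drawings without any computation. C5 carries the ethyl group and N9 carries the phenyl ring. C3 carries the thiomethyl group, and C6 carries the one hydrogen of the alkyne. In partner A, N8 bears a formal positive charge and N9 a formal negative one. Two bonds form, C5-C6 and N9-C3. The product as drawn holds a five-membered ring. The bonds drawn triple in the partners, C5-N8 and C6-C3, both end up inside that ring.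

What would someone holding only these structures say about the saddle point? The forecaster expected the pairing of C5 with C6 to be the main orbital interaction. It reasoned that C5-C6 would therefore be the shorter contact and that N9-C3 would be the longer one. The forecaster argued that sulfur donation would support the positive character developing at C3 while the bond to nitrogen stayed incomplete. The forecaster judged that both partners would have to bend from linearity at some cost. It reasoned that the high energy of the dipole and the electronic match of the alkyne should offset that cost. The forecaster guessed a free-energy barrier on these grounds, counted from the complex of the two partners. The forecaster reasoned that the strongly exothermic formation of the ring would place the transition state early, with both forming bonds still long relative to their final values.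

Each of those claims can now be tested, and the first thing to ask is whether the path has a saddle point to speak of. The calculation locates one with a single imaginary frequency of 311i cm-1. The path has a single stage. Of the stretching of the two forming bonds in the imaginary mode, C5-C6 makes up 84%.

How far apart are the reacting atoms at that point? The optimised structure has a C5-C6 distance of 2.25 Å at the transition state, and the forecast of 2.20 Å for C5-C6 is 0.05 Å shorter than the calculated value and counts as a hit. The remaining contact shows an N9-C3 distance of 2.67 Å, and the forecast of 2.65 Å for N9-C3 is 0.02 Å shorter than the calculated value and counts as a hit.

A distance needs a yardstick. The path supplies one in a C5-C6 distance of 1.42 Å at the product end of the path and an N9-C3 distance of 1.38 Å.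

Geometry alone leaves open how much bond stands at those distances, so that has to be known next. The charges are IAO charges and the bond orders are of Wiberg's kind, in the IAO basis, at B3LYP-D3(BJ)/def2-SVP. The saddle point carries a C5-C6 bond order of 0.23 at the transition state and an N9-C3 bond order of 0.12. The bonds drawn triple in the partners stand at a C5-N8 bond order of 2.12 and a C6-C3 bond order of 2.55. How far have the forming bonds come? C5-C6 has covered 18% of the way to its product bond order, and N9-C3 has covered 10% of the way to its product bond order. The two forming bonds have made 14% of their change in bond order on average. The blind forecast that the transition state would be early holds: the transition state is early.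

Have electrons moved from one partner to the other by this point? Here partner A has given up 0.07 e of charge at the transition state, and partner B has taken up 0.07 e of charge at the transition state. The frontier orbitals are the next thing to check. Partner A offers the HOMO of partner A at -5.4 eV at B3LYP-D3(BJ)/def2-SVP and the LUMO of partner A at -1.0 eV at B3LYP-D3(BJ)/def2-SVP. Partner B offers the HOMO of partner B at -6.2 eV at B3LYP-D3(BJ)/def2-SVP and the LUMO of partner B at -0.1 eV at B3LYP-D3(BJ)/def2-SVP. Across the pair, the gap from the HOMO of partner A to the LUMO of partner B at B3LYP-D3(BJ)/def2-SVP, 5.3 eV, and the gap from the HOMO of partner B to the LUMO of partner A at B3LYP-D3(BJ)/def2-SVP, 5.2 eV, are about the same.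

That leaves the energies, and they need a stated footing. Unless the sentence names something else, read every energy as free energy (harmonic, 1 atm) at B3LYP-D3(BJ)/def2-TZVP on geometries from B3LYP-D3(BJ)/def2-SVP in the gas phase and every barrier as measured from the complex of the two partners. What does it cost to bend the partners into their saddle-point shapes? On that question, the electronic distortion energy of partner A at B3LYP-D3(BJ)/def2-SVP in the gas phase, 7.3 kcal/mol, is larger than that of partner B, 4.3 kcal/mol. Against that cost stands an electronic interaction energy of -10.4 kcal/mol between the two distorted partners at the transition state at B3LYP-D3(BJ)/def2-SVP in the gas phase. The step as a whole carries a reaction energy that comes to -82.1 kcal/mol in free energy (harmonic, 1 atm) between the minima at the two ends of the path at B3LYP-D3(BJ)/def2-TZVP//B3LYP-D3(BJ)/def2-SVP in the gas phase.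

How high, finally, is the climb from the complex? The calculation arrives at a barrier that comes to 10.2 kcal/mol in free energy (harmonic, 1 atm) above the complex of the two partners at B3LYP-D3(BJ)/def2-TZVP//B3LYP-D3(BJ)/def2-SVP in the gas phase. The blind forecast of 16.0 kcal/mol for the barrier in free energy (harmonic, 1 atm) above the complex of the two partners at B3LYP-D3(BJ)/def2-TZVP//B3LYP-D3(BJ)/def2-SVP in the gas phase lies 5.8 kcal/mol over the calculated value.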